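Study note on one step: `Br[C:8]1=[CH:9][C:2](=[O:4])[C:3](=[O:5])[O:10]1>>Br[C:8]([CH:9]=[C:2]=[O:4])=[O:10].[C-:3]#[O+:5]`.

The forecaster pictured C3 departing with O5 as carbon monoxide in one single event. The step drawn here, read from left to right, is a loss of carbon monoxide from a furan-2,3-dione to an alpha-oxoketene.

Reading the drawing costs nothing, so that goes here. The ring has five atoms: O10, C8, C9, C2 and C3. C8 carries the bromine and a double bond to C9. C2 carries O4 as a carbonyl oxygen, and C3 carries O5 the same way. O10 links C3 back to C8. On the product side O10-C3 breaks and C3-C2 breaks, and C3 stands alone with O5. In the open chain O10-C8 rises to a double bond, C2-C9 rises to a double bond and C9-C8 drops to a single bond, while in the departing fragment C3-O5 rises to a triple bond. The bromine stays on C8 throughout.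

Back to the reasoning from the structures. The forecaster reasoned that C3-C2 should be the weaker of the two breaking bonds. The forecaster argued that the neighbouring ketone at C2 would accept the developing electron density and begin the ketene with C9. The forecaster expected C3-C2 to be long at the transition state for that reason. O10-C3 was thought to keep partial ester-like conjugation, and the forecaster expected it to stretch less than C3-C2. The forecaster assumed that O10 would start to become the carbonyl oxygen on C8.

For the energy, the forecaster judged that the ring should fragment on moderate heating and that the stabilised product should ease the way. The forecaster treated the bromine on C8 as a spectator that should do little to the barrier. The forecaster inferred a barrier in free energy from these points. The forecaster reasoned that an exergonic reaction with one bond advanced and the other partly broken would have a central transition state.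

On to the calculation. The level is ωB97M-V/def2-TZVP//B3LYP-D3(BJ)/def2-SVP in the gas phase and the energies are given in free energy (low modes after Grimme, 1 atm), unless something else is named; a barrier is counted from the minimum at the reactant end of the path.

Now the climb itself: the barrier in free energy (low modes after Grimme, 1 atm) above the minimum at the reactant end of the path in the gas phase, always with the saddle point and the minima on both sides as optimised at B3LYP-D3(BJ)/def2-SVP, comes to 13.9 kcal/mol at B3LYP-D3(BJ)/def2-SVP, 16.7 kcal/mol at M06-2X/6-31G(d), 15.5 kcal/mol at M06-2X/def2-TZVP, 19.8 kcal/mol at PBE0-D3(BJ)/def2-SVP and 14.9 kcal/mol at ωB97M-V/def2-TZVP. The blind forecast of 30.0 kcal/mol for the barrier in free energy (low modes after Grimme, 1 atm) above the minimum at the reactant end of the path at ωB97M-V/def2-TZVP//B3LYP-D3(BJ)/def2-SVP in the gas phase lies 15.1 kcal/mol over the calculated value.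

The other energy of the step is the balance between its ends, and here the calculation arrives at a reaction energy in free energy (low modes after Grimme, 1 atm) between the minima at the two ends of the path at ωB97M-V/def2-TZVP//B3LYP-D3(BJ)/def2-SVP in the gas phase that comes to -6.2 kcal/mol.

Geometry next, starting from the intact ring. The optimised ring has an O10-C3 distance of 1.41 Å at the reactant end of the path and a C3-C2 distance of 1.56 Å.

Turning to the saddle point, the structure carries an O10-C3 distance of 2.14 Å at the transition state. The forecast of 1.55 Å for O10-C3 is 0.59 Å shorter than the calculated value.

The carbon-carbon bond of the ring comes next, and the same structure has a C3-C2 distance of 1.90 Å. The forecast of 2.05 Å for C3-C2 is 0.15 Å longer than the calculated value and counts as a hit.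

Distances give one view of the saddle point, and bond orders give another. The charges are IAO charges and the bond orders are of Wiberg's kind, in the IAO basis, at B3LYP-D3(BJ)/def2-SVP. The two breaking bonds appear with an O10-C3 bond order of 0.19 at the transition state and a C3-C2 bond order of 0.49. The departing fragment has a C3-O5 bond order of 2.42. The chain that remains shows an O10-C8 bond order of 1.65, a C2-C9 bond order of 1.39 and a C9-C8 bond order of 1.25. At its ketene end sits an O4-C2 bond order of 1.89.

Charges need both ends of the comparison. The departing carbon starts as C3 with a charge of 0.47 e at the reactant end of the path and appears at the saddle point as C3 with a charge of 0.34 e at the transition state. The ring oxygen starts as O10 with a charge of -0.30 e at the reactant end of the path and appears there as O10 with a charge of -0.37 e at the transition state.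

How far has each breaking bond come? O10-C3 stands at 80% of its change in bond order, and C3-C2 stands at 44% of its change in bond order. The two breaking bonds have made 62% of their change in bond order on average, and the calculation assigns a synchronicity of 0.70 at the transition state. The path has a single stage. Along the path C3-C2 lags behind O10-C3. The blind forecast that the transition state would be central does not hold: the transition state is late.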